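`[H]/[N:8]=[CH:6]/OC.N[NH:1][NH2:9]`

Two new bonds have to be made in this step, C6-H1 and N8-H9, and two have to be broken, N1-H1 and N9-H9. In `[H]/[N:8]=[CH:6]/OC`, C6 carries a methoxy group and a hydrogen of its own and is doubly bonded to N8, which also bears a hydrogen. In `N[NH:1][NH2:9]`, three nitrogens form a chain: N1 stands in the middle and bears H1, N9 stands at one end and bears H9 and another hydrogen, and an amino group stands at the other end. H1 passes from N1 to C6, and H9 passes from N9 to N8. C6-N8 drops to a single bond, which leaves `CO[CH2:6][NH2:8]`, in which C6 bears the methoxy group, two hydrogens and N8. N1-N9 rises to a double bond, which leaves `[H]/[N:9]=[N:1]\N`, in which the amino group stays on N1 and N9 keeps one hydrogen. At the saddle point the reacting atoms form a ring of six atoms: C6, N8, H9, N9, N1 and H1.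

The saddle point and the minima on both sides were optimised at B3LYP-D3(BJ)/def2-SVP in the gas phase; each other level in this account is a single point on those geometries. How high is the barrier at the level of the geometry? What do the other levels give for it, and for the energy of the whole step? By how much does each of them differ from the level of the geometry?

What follows is electronic energy at B3LYP-D3(BJ)/def2-SVP in the gas phase wherever nothing else is named, with each barrier counted from the separated molecules. The calculation places the saddle point at a 39.7 kcal/mol barrier in electronic energy above the separated molecules at B3LYP-D3(BJ)/def2-SVP in the gas phase. The first single point gives a 44.1 kcal/mol barrier in electronic energy above the separated molecules at B3LYP/def2-SVP//B3LYP-D3(BJ)/def2-SVP in the gas phase. The second yields a 51.9 kcal/mol barrier in electronic energy above the separated molecules at M06-2X/def2-TZVP//B3LYP-D3(BJ)/def2-SVP in the gas phase. The third comes to a 52.5 kcal/mol barrier in electronic energy above the separated molecules at ωB97M-V/def2-TZVP//B3LYP-D3(BJ)/def2-SVP in the gas phase.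

Now the whole step, from the two reactants to the two products. Its balance on the optimised minima comes out as a -1.7 kcal/mol reaction energy in electronic energy between the separate, relaxed molecules of the two sides at B3LYP-D3(BJ)/def2-SVP in the gas phase. The single points, taken in the same order, begin with a -2.0 kcal/mol reaction energy in electronic energy between the separate, relaxed molecules of the two sides at B3LYP/def2-SVP//B3LYP-D3(BJ)/def2-SVP in the gas phase. Then stands a 1.4 kcal/mol reaction energy in electronic energy between the separate, relaxed molecules of the two sides at M06-2X/def2-TZVP//B3LYP-D3(BJ)/def2-SVP in the gas phase. The series closes with a 0.8 kcal/mol reaction energy in electronic energy between the separate, relaxed molecules of the two sides at ωB97M-V/def2-TZVP//B3LYP-D3(BJ)/def2-SVP in the gas phase.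

Back at the saddle point, the remaining question is the size of each shift against the level of the geometry. In electronic energy in the gas phase, the change from B3LYP-D3(BJ)/def2-SVP to B3LYP/def2-SVP//B3LYP-D3(BJ)/def2-SVP raises the barrier, counted from the separated molecules, by 4.5 kcal/mol. Next, in electronic energy in the gas phase, the change from B3LYP-D3(BJ)/def2-SVP to M06-2X/def2-TZVP//B3LYP-D3(BJ)/def2-SVP raises the barrier, counted from the separated molecules, by 12.3 kcal/mol. Finally, in electronic energy in the gas phase, the change from B3LYP-D3(BJ)/def2-SVP to ωB97M-V/def2-TZVP//B3LYP-D3(BJ)/def2-SVP raises the barrier, counted from the separated molecules, by 12.9 kcal/mol.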